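The ring in `CC[C:1]1=[CH:6][CH:3]=[CH:9][C@:8]1(C)[C:4](=O)OC` has five carbons. C8 is its one saturated ring carbon, and it carries two groups: a methyl group and the ester group, attached through the carbonyl carbon C4. C1, the neighbour of C8 on one side, carries an ethyl group. C9, the neighbour on the other side, carries a hydrogen, as do C3 and C6. The double bonds lie between C1 and C6 and between C3 and C9.

The step as drawn is `CC[C:1]1=[CH:6][CH:3]=[CH:9][C@:8]1(C)[C:4](=O)OC>>CC[C:1]1=[C:8](C)[C@@H:9]([C:4](=O)OC)[CH:3]=[CH:6]1`. In it C4-C9 forms and C4-C8 breaks. C8-C1 rises to a double bond and C3-C6 rises to a double bond, while C9-C3 drops to a single bond and C6-C1 drops to a single bond. The methyl group stays on C8 and the ethyl group stays on C1, and C9 ends up carrying the ester group beside its hydrogen.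

The step drawn here, read from left to right, is a [1,5]-sigmatropic shift of an acyl group around a cyclopentadiene ring.

What would one expect from these structures? The forecaster pictured C4 bridging C8 and C9 at the transition state. It reasoned that the bridged geometry would be symmetric in character, and that the transition state would lie near the middle of the path. The two bonds at C4 should change in concert, with neither clearly preceding the other. One smooth stage through a single transition state was expected, with no intermediate on the way. The forecaster argued that the carbonyl group would interact with the ring in the bridged geometry, and that this would lower the barrier below that of a simple alkyl shift.

Throughout, energies are given in electronic energy at B3LYP-D3(BJ)/def2-SVP in the gas phase, unless something else is named, and a barrier is counted from the minimum at the reactant end of the path. Bond orders are Wiberg bond orders in the IAO basis.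

Where does the transition state lie? The transition state comes at 44% of the stretch of the path in which the bonds change. The bonds to look at there are C4-C9 and C4-C8: at 44% of the stretch of the path in which the bonds change the electronic energy at B3LYP-D3(BJ)/def2-SVP in the gas phase is 27.5 kcal/mol above the minimum at the reactant end of the path, with C4-C9 at 1.84 Å (bond order 0.46), C4-C8 at 1.86 Å (0.45). The blind forecast that the transition state would be central holds: judged by how far the bond changes have come at the transition state, 50% on average (under 40% early, over 60% late), the transition state is central; the per cent of the stretch says where it lies on the way, which is another measure.

Do the two bonds at C4 change together or one after the other? The blind forecast that the two bonds would change together along the path holds: along the path C4-C8 and C4-C9 change together. C4-C8 reaches half of its change at 43% of the stretch of the path in which the bonds change, and C4-C9 reaches half of its change at 45% of that stretch.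

How many stages does the path run in? The blind forecast that the path would run in one stage holds: along the path the bonds change in one stage.

How high is the climb? The calculation gives a 29.7 kcal/mol barrier in electronic energy above the minimum at the reactant end of the path at ωB97M-V/def2-TZVP//B3LYP-D3(BJ)/def2-SVP in the gas phase. Beside it stands a 27.5 kcal/mol barrier in electronic energy above the minimum at the reactant end of the path at B3LYP-D3(BJ)/def2-SVP in the gas phase. The blind forecast of 27.0 kcal/mol for the barrier in electronic energy above the minimum at the reactant end of the path at B3LYP-D3(BJ)/def2-SVP in the gas phase came out 0.5 kcal/mol too low, which counts as a hit.

Where do the atoms stand at the close of the stretch? Then we return to C4-C9 and C4-C8: at 99% of the stretch of the path in which the bonds change the electronic energy at B3LYP-D3(BJ)/def2-SVP in the gas phase is 6.4 kcal/mol above the minimum at the reactant end of the path, with C4-C9 at 1.55 Å (bond order 0.88), C4-C8 at 2.27 Å (0.05).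

At 99% of that stretch the path is not yet at its end: the energy there lies 9.4 kcal/mol above the minimum at the product end of the path. For the step, the calculation finds a reaction energy in electronic energy between the minima at the two ends of the path at B3LYP-D3(BJ)/def2-SVP in the gas phase that comes to -3.0 kcal/mol.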